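Before any number, what do the drawn structures say? The ring partner is `Cl[C:7]1=[CH:8][CH:2]=[CH:5]C1`, a five-membered carbocycle with two double bonds. Its chlorine sits on C7, one end of the four-carbon chain C7, C8, C2, C5, and the ring's methylene group links C7 to C5. The other partner is `C[CH:1]=[O:9]`, whose carbonyl carbon C1 bears a methyl group and a hydrogen and is doubly bonded to O9.

What has to change to reach `C[C@H:1]1[C@@:7]2(Cl)C[C@H:5]([CH:2]=[CH:8]2)[O:9]1`? Two bonds form: C7-C1 forms at the carbon that carries chlorine, and C5-O9 forms at the other end of the chain. C7-C8 drops to a single bond, C2-C5 drops to a single bond, C8-C2 rises to a double bond, and C1-O9 drops to a single bond. At the saddle point the reacting atoms form a ring of six atoms, and its shape is exo. Saddle point and minima on both sides were optimised at B3LYP-D3(BJ)/def2-SVP in the gas phase; each other level is a single point on those structures.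

A sceptic then asks what a barrier quoted for this step means. From which zero is it counted, and in which kind of energy? How much of the figure belongs to the level chosen? The convention comes ahead of the answers: unless something else is named, an energy here is an electronic energy at B3LYP-D3(BJ)/def2-SVP in the gas phase, and a barrier is counted from the separated molecules.

What happens with the other small basis set, with and then without the dispersion term? For the variant that keeps the term, in electronic energy in the gas phase, the change from B3LYP-D3(BJ)/def2-SVP to B3LYP-D3(BJ)/6-31G(d)//B3LYP-D3(BJ)/def2-SVP moves the barrier, counted from the separated molecules, by 0.7 kcal/mol, which counts as about the same. For the variant that omits it, in electronic energy in the gas phase, the change from B3LYP-D3(BJ)/def2-SVP to B3LYP/6-31G(d)//B3LYP-D3(BJ)/def2-SVP raises the barrier, counted from the separated molecules, by 6.9 kcal/mol.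

What does the triple-zeta basis set do? Here, in electronic energy in the gas phase, the change from B3LYP-D3(BJ)/def2-SVP to B3LYP-D3(BJ)/def2-TZVP//B3LYP-D3(BJ)/def2-SVP raises the barrier, counted from the separated molecules, by 4.1 kcal/mol.

And the remaining level, with its own basis set kept? There, in electronic energy in the gas phase, the change from B3LYP-D3(BJ)/def2-SVP to ωB97X-D/def2-SVP//B3LYP-D3(BJ)/def2-SVP raises the barrier, counted from the separated molecules, by 3.4 kcal/mol.

Shifts alone leave the heights unnamed, so how high is the barrier at each level? The starting value is an 18.7 kcal/mol barrier in electronic energy above the separated molecules at B3LYP-D3(BJ)/def2-SVP in the gas phase. The single points then yield an 18.1 kcal/mol barrier in electronic energy above the separated molecules at B3LYP-D3(BJ)/6-31G(d)//B3LYP-D3(BJ)/def2-SVP in the gas phase. Next stands a 25.6 kcal/mol barrier in electronic energy above the separated molecules at B3LYP/6-31G(d)//B3LYP-D3(BJ)/def2-SVP in the gas phase. The triple-zeta single points come to a 22.9 kcal/mol barrier in electronic energy above the separated molecules at B3LYP-D3(BJ)/def2-TZVP//B3LYP-D3(BJ)/def2-SVP in the gas phase. The list of heights closes with a 22.1 kcal/mol barrier in electronic energy above the separated molecules at ωB97X-D/def2-SVP//B3LYP-D3(BJ)/def2-SVP in the gas phase.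

What of the energy between the two sides of the step? At the geometry's own level the calculation finds a -9.2 kcal/mol reaction energy in electronic energy between the separate, relaxed molecules of the two sides at B3LYP-D3(BJ)/def2-SVP in the gas phase. Then comes a -10.1 kcal/mol reaction energy in electronic energy between the separate, relaxed molecules of the two sides at B3LYP-D3(BJ)/6-31G(d)//B3LYP-D3(BJ)/def2-SVP in the gas phase. The next entry is a -2.9 kcal/mol reaction energy in electronic energy between the separate, relaxed molecules of the two sides at B3LYP/6-31G(d)//B3LYP-D3(BJ)/def2-SVP in the gas phase. After that stands a -2.9 kcal/mol reaction energy in electronic energy between the separate, relaxed molecules of the two sides at B3LYP-D3(BJ)/def2-TZVP//B3LYP-D3(BJ)/def2-SVP in the gas phase. The final value is a -13.5 kcal/mol reaction energy in electronic energy between the separate, relaxed molecules of the two sides at ωB97X-D/def2-SVP//B3LYP-D3(BJ)/def2-SVP in the gas phase. Outside that comparison, ωB97M-V/def2-TZVP, which benchmarks usually find more accurate, gives this step a barrier of 22.8 kcal/mol and a reaction energy of -11.7 kcal/mol on the same geometries.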